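`FC(F)(F)c1cccc(/[CH:5]=[CH:2]/[CH2:7][Si:1](F)(F)F)c1>>FC(F)(F)c1cccc([C@@H:5]([CH:2]=[CH2:7])[Si:1](F)(F)F)c1`

`F/[CH:5]=[CH:2]/[CH2:7][Si:1](F)(F)F>>F[C@H:5]([CH:2]=[CH2:7])[Si:1](F)(F)F`

The two reactions shown share their class: either one, taken from left to right as drawn, is a 1,3-silyl shift of an allylsilane.

Both members share one silicon unit: a trifluorosilyl group, with Si1 as its silicon, attached to a chain of three carbons, C5, C2 and C7. On the left-hand side of each reaction, Si1 is bonded to C7, a methylene carbon. C7 is bonded to C2, and C2 is joined to C5 by a trans double bond. On the right-hand side, the silicon stands at the other end of the chain, and C7 is a terminal methylene carbon. The new bond is Si1-C5, and Si1-C7 is lost. C2-C5 drops to a single bond, and C7-C2 rises to a double bond. C5 carries a hydrogen on both sides, and on the right-hand side it is a stereocentre, drawn with one defined configuration.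

The one group that is changed sits on C5. The 3-(trifluoromethyl)phenyl member has an aromatic ring there, attached through a ring carbon, with the trifluoromethyl group meta to that attachment point. The fluoro member has a single fluorine atom there. On the left-hand side, this group is on a carbon of the double bond; on the right-hand side, it is on the carbon that holds Si1. Either way, it stands directly on an atom whose bonds change.

The four numbers rest on the structures optimised at B3LYP-D3(BJ)/def2-SVP, on which the harmonic frequencies are computed at the same level; lower means more negative or less positive, and a lower member is named only where the two differ by more than 1.0 kcal/mol; only the kind of energy changes; level and medium stay B3LYP-D3(BJ)/def2-SVP and the gas phase; right-hand side less left-hand side, taken between the reactant and the product, each at its lowest located minimum: that is either member's reaction energy; the conditions behind a free energy are an ideal gas at 1 atm for each molecule, and 298.15 K.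

The 3-(trifluoromethyl)phenyl member's reaction energy in electronic energy amounts to 6.0 kcal/mol, the fluoro member's to 9.3 kcal/mol; the 3-(trifluoromethyl)phenyl member's reaction energy is the lower of the two, by 3.3 kcal/mol.

The 3-(trifluoromethyl)phenyl member has a reaction energy of 7.4 kcal/mol in free energy, the fluoro member one of 9.2 kcal/mol: a difference of 1.8 kcal/mol, and the 3-(trifluoromethyl)phenyl member lies lower.

The difference, the fluoro member's reaction energy less the 3-(trifluoromethyl)phenyl member's, is itself a reaction energy: that of a formal exchange, the fluoro member's reaction run forwards and the 3-(trifluoromethyl)phenyl member's run backwards.

From electronic energy to free energy, +1.4 kcal/mol is the shift of the 3-(trifluoromethyl)phenyl member's reaction energy and -0.1 kcal/mol that of the fluoro member's; that takes the difference from +3.3 kcal/mol to +1.8 kcal/mol: a change of 1.5 kcal/mol.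

For 241 pairs from 183 reactions of the class, this change of the kind of energy shifts a reaction energy by 0.4 kcal/mol and the difference within a pair by 0.4 kcal/mol, median sizes; in eight pairs out of ten the difference changes by at most 0.9 kcal/mol; a lower member is named in electronic energy in 133 pairs; in free energy that member stays lower in 111, gives way in none, and the call is too close in 22; this pair is part of that count.

If the pair is a new one of this class, the difference in electronic energy is kept as the estimate in free energy, with 0.9 kcal/mol either way covering eight cases out of ten; the ranking is kept in 111 of 133 ranked pairs; for a single reaction energy the median shift, 0.4 kcal/mol, is not above the 0.4 kcal/mol by which a difference changes; the 0.9 kcal/mol reflects how the differences scatter, not how accurate the harmonic treatment is.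

The rule, applied to this pair, misses by 1.5 kcal/mol, outside the 0.9 kcal/mol allowed; and the 3-(trifluoromethyl)phenyl member keeps the lower reaction energy from electronic energy to free energy.

How often such an estimate holds was counted on some computed cases of the class; for further cases it may hold less often.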